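`Clc1ccc([C:6]#[N+:4][S-:7])cc1.C[C:8]#[CH:9]>>C[c:8]1[c:6](-c2ccc(Cl)cc2)[n:4][s:7][cH:9]1`

`Clc1ccc([C:6]#[N+:4][S-:7])cc1.c1cc([C:8]#[CH:9])co1>>Clc1ccc(-[c:6]2[n:4][s:7][cH:9][c:8]2-c2ccoc2)cc1`

Read from left to right, both reactions drawn here are of one class: each is a 1,3-dipolar cycloaddition of a nitrile sulfide to an alkyne.

The one change between the two: the methyl member has a methyl group on C8 of the alkyne, and the 3-furyl member has a 3-furyl group on that same atom. The nitrile sulfide is the same molecule in both reactions: a benzene ring with chlorine at one end and, para to it, the chain C6, N4, S7. C6 is triple-bonded to N4, N4 carries the formal plus charge and S7 the formal minus charge. The alkyne partner of the methyl member is propyne. In the 3-furyl member, the alkyne unit hangs on a furan, a five-membered ring with one oxygen, through a ring carbon that is not bonded to that oxygen. In both alkynes, C8 and C9 share the triple bond and C9 carries a hydrogen.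

Two bonds form, C6-C8 and S7-C9, and no bond breaks as drawn. C6-N4 and C8-C9, triple bonds on the left of the arrow, stand as ring bonds on the right. The changed group sits directly on C8, an atom that gains a bond, the new one to C6.

Each product holds a five-membered ring of sulfur, nitrogen and three carbons, an isothiazole. That ring runs S7, N4, C6, C8, C9 and back to S7, with the chlorophenyl group on C6, the methyl or 3-furyl group on C8, and hydrogen on C9.

One set of geometries, from B3LYP-D3(BJ)/def2-SVP, serves both levels; at 1.0 kcal/mol or less a gap counts as too close to call; the zero of both barriers is the separated molecules; the kind of energy and the medium stay the same throughout: electronic energy, in the gas phase.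

The methyl member's barrier stands at 17.9 kcal/mol and the 3-furyl member's at 19.6 kcal/mol at B3LYP/def2-SVP; between the two lies a gap of 1.7 kcal/mol, the methyl member being the lower.

For the methyl member the barrier at B3LYP-D3(BJ)/def2-SVP is 9.9 kcal/mol, for the 3-furyl member it is 6.8 kcal/mol: the 3-furyl member has the lower barrier, by 3.1 kcal/mol.

Going from B3LYP/def2-SVP to B3LYP-D3(BJ)/def2-SVP, the barrier of the methyl member moves by -8.0 kcal/mol, that of the 3-furyl member by -12.8 kcal/mol; the gap between the two, counted as the 3-furyl member's barrier less the methyl member's, changes from +1.7 kcal/mol to -3.1 kcal/mol, by 4.8 kcal/mol.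

Taking the counted pairs of the class together, 312 pairs of 247 reactions, a gap moves by 0.3 kcal/mol in the median where a barrier moves by 7.7 kcal/mol (sizes alone), and by 0.8 kcal/mol or less in eight pairs of ten; where the gap is called at B3LYP/def2-SVP, in 111 pairs, the order holds at B3LYP-D3(BJ)/def2-SVP in 79, turns in 5 and is too close to call in 27; this pair is one of those counted.

Where a further pair of the class comes in, the gap at B3LYP/def2-SVP stands for the gap at B3LYP-D3(BJ)/def2-SVP, give or take 0.8 kcal/mol in eight cases of ten; a single barrier is another matter: its median move, 7.7 kcal/mol, is at least twice the gap's, 0.3 kcal/mol; what is counted is what the change of level does to a pair's gap, not the error of either level.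

This pair's gap moves by 4.8 kcal/mol, beyond the allowance of 0.8 kcal/mol; the methyl member has the lower barrier at B3LYP/def2-SVP and the 3-furyl member at B3LYP-D3(BJ)/def2-SVP: the order turns.

How often such an estimate holds was counted on some computed cases of the class; for further cases it may hold less often.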